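What does the barrier of this step come to in two kinds of calculation, and what do I allow for on a next step of its kind?

Let us begin with the drawing: `COC(=O)[C:6]#[N+:8][S-:7].C1CC[C:4](=[O:9])C1>>COC(=O)[C:6]1=[N:8][S:7][O:9][C:4]12CCCC2`. In the nitrile sulfide `COC(=O)[C:6]#[N+:8][S-:7]`, C6 carries a methyl ester group and is triply bonded to N8, which bears a positive formal charge; S7, the terminal atom on N8, bears a negative one. In the ketone `[O:9]=[C:4]1CCCC1`, cyclopentanone, C4 is the ring carbon double-bonded to O9, and it has a methylene group on either side.

As drawn, from left to right, this step is a 1,3-dipolar cycloaddition of a nitrile sulfide to a carbonyl group. This way round is one of two ways in which these two partners could add; calculation alone does not settle which way such partners take in an experiment.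

Now take the bonds one at a time. Two bonds form: C6-C4 joins the carbon that carries the ester group to the carbonyl carbon, and S7-O9 joins the sulfur end of the dipole to the carbonyl oxygen. C6-N8 drops to a double bond, and C4-O9 drops to a single bond. What is new in the product `COC(=O)[C:6]1=[N:8][S:7][O:9][C:4]12CCCC2` is a five-membered ring through C6, N8, S7, O9 and C4. C4 is now a spiro carbon shared with the cyclopentane ring, and the formal charges on N8 and S7 are gone.

Gas phase, electronic energies, barriers from the separated molecules; the geometries come from B3LYP-D3(BJ)/def2-SVP. This step's barrier reads 17.5 kcal/mol at B3LYP-D3(BJ)/def2-SVP and 21.6 kcal/mol at ωB97M-V/def2-TZVP, a move by +4.1 kcal/mol. The median move among 52 steps of its class computed alike is +3.0 kcal/mol; eight of ten of those steps lie between +2.0 kcal/mol and +4.0 kcal/mol: this step lies over the upper end of that span. The class's median added to the barrier at B3LYP-D3(BJ)/def2-SVP estimates the barrier at ωB97M-V/def2-TZVP for a next step computed alike, 1.0 kcal/mol being the allowance: eight of ten or more of the steps counted came within the allowance. With no median added, this step's two barriers, 17.5 kcal/mol and 21.6 kcal/mol, are 4.1 kcal/mol apart; the class's median added gives a sum of 20.5 kcal/mol, 1.1 kcal/mol away: outside the allowance. This step does not belong to the 52 steps counted.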